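In `COC(=O)[C:5](C#N)=[N+:1]=[N-:7].N#C[C:6]#[CH:4]>>COC(=O)[C@@:5]1(C#N)[N:1]=[N:7][C:6](C#N)=[CH:4]1` the bonds to be made are C5-C4 and N7-C6, and nothing has to be broken outright. As drawn, from left to right, this step is a 1,3-dipolar cycloaddition of a diazo compound to an alkyne. Start on the left of the arrow with `COC(=O)[C:5](C#N)=[N+:1]=[N-:7]`. Its diazo carbon is C5, doubly bonded to N1, and N1 is doubly bonded to the terminal nitrogen N7. As drawn, N1 carries the plus charge and N7 the minus charge. C5 has no hydrogen and bears two groups: a methyl ester group, attached through its carbonyl carbon, and a cyano group. The alkyne is `[CH:4]#[C:6]C#N`. Its triple bond joins C6 and C4. C4 bears the one hydrogen of the molecule, and C6 bears a cyano group. Three of the reacting carbons are therefore spoken for in a simple way: two groups on C5, one group on C6, and a plain hydrogen on C4.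

Now the connections. The new bond C5-C4 ties the diazo carbon to the alkyne carbon with the hydrogen. The new bond N7-C6 ties the terminal nitrogen to the alkyne carbon with the cyano group. The chain C5, N1, N7, C6, C4 then closes on itself, so the product `COC(=O)[C@:5]1(C#N)[CH:4]=[C:6](C#N)[N:7]=[N:1]1` has a five-membered ring. In that ring C5-N1 drops to a single bond, and C4-C6 drops to a double bond. The link between the two nitrogens is drawn double on both sides of the arrow, and the formal charges of the diazo group are gone from the product. C5 ends up with four single bonds: to the ester carbon, to the cyano carbon, to N1 and to C4. It is drawn as a stereocentre. C6 keeps its cyano group and C4 keeps its hydrogen, and both stay in the ring as the two ends of its carbon-carbon double bond. In the calculation the reacting atoms make up a ring of five atoms at the saddle point, with the ester carbonyl group turned s-trans to the reacting C5-N1 double bond.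

A bond's progress is the share made of its change in Wiberg bond order from end to end of the path; the energies, electronic, in the gas phase, at B3LYP-D3(BJ)/def2-SVP, count from the complex of the two partners. The barrier comes to 22.5 kcal/mol, the reaction energy to -27.8 kcal/mol. The saddle point has C5-C4 at 2.11 Å (bond order 0.36) and N7-C6 at 2.30 Å (bond order 0.26). On the mean the two forming bonds have come 30% of their way at the saddle point; the 233 steps of its class computed alike show a median of 27%, eight of ten between 23% and 30%: this step lies at the upper edge of that span, within a point of its end. Halved at the median of their reaction energies, -44.0 kcal/mol, these steps show a median of 25% at the saddle points of the more downhill half and of 28% in the other half: in this class the bonds have come less far at the saddle points of the more downhill steps; this step is of the less downhill half. Its class beside two others computed alike, in the order of their median reaction energies; each gives that median and the median of how far the bonds have come at the saddle points: this step's class, 233 steps: -44.0 kcal/mol, 27%; a [3,3]-sigmatropic rearrangement of an allylic cyanate or thiocyanate to an isocyanate or isothiocyanate, 162 steps: -29.8 kcal/mol, 38%; a loss of carbon monoxide from a furan-2,3-dione to an alpha-oxoketene, 158 steps: +18.8 kcal/mol, 69%. In this step's class the bonds have come within 4 points of the class's median in eight of ten or more of the steps: so much to allow for on a next step of the class; less far the more downhill that next step is.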